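`COC(=O)c1ccccc1-[c:4]1[n:3][n:7][n:8](C)[n:1]1`

The methyl group sits on N8 of the tetrazole ring, and C4, the only carbon of that ring, bears a benzene ring; the ring position next to the one joined to C4 carries a methyl ester group. As drawn, with labels on the reacting atoms, the step is `COC(=O)c1ccccc1-[c:4]1[n:3][n:7][n:8](C)[n:1]1>>COC(=O)c1ccccc1[C:4]#[N+:1][N-:8]C.[N:3]#[N:7]`. As drawn, from left to right, this step is a loss of dinitrogen from a 2-substituted tetrazole to a nitrile imine. The tetrazole is a five-membered ring of one carbon and four nitrogen atoms. Its atoms run C4, N3, N7, N8, N1 and back to C4, and the drawing gives it no formal charges. The left side holds this one molecule; the right side holds two, `C[N-:8][N+:1]#[C:4]c1ccccc1C(=O)OC` and `[N:3]#[N:7]`. Two bonds break, C4-N3 and N8-N7. With both gone, the ring is open, and N3 and N7 leave as the dinitrogen molecule. N7-N3 is drawn as a triple bond in that molecule. No bond joins two atoms that stood apart in the tetrazole; the drawn bonds of the products link only atoms already neighbours there. The remaining product is an open chain of C4, N1 and N8. C4-N1 is drawn there as a triple bond, with the benzene ring and its methyl ester group on C4. N1 carries a formal positive charge, and N8, which bears the methyl group, carries a formal negative charge. Only the level of the energy changes: the geometries are those of B3LYP-D3(BJ)/def2-SVP; a reaction energy is the difference between the separate, relaxed molecules of the two sides; the energies are electronic, in the gas phase. For this step the calculation gives a reaction energy of 21.5 kcal/mol at B3LYP-D3(BJ)/def2-SVP and of 14.8 kcal/mol at B3LYP-D3(BJ)/def2-TZVP: the reaction energy shifts by -6.7 kcal/mol. Among the 274 steps counted for this class, the same change of level shifts the reaction energy by -7.1 kcal/mol in the median, by -7.6 kcal/mol to -6.4 kcal/mol in eight of ten; among those counted, this step lies inside that span. With a further step of this class in hand, the reaction energy at B3LYP-D3(BJ)/def2-TZVP is estimated as the one at B3LYP-D3(BJ)/def2-SVP less 7.1 kcal/mol, with a margin of 0.7 kcal/mol (how far the span above reaches from its median); such a margin covers the move from one level to the other and says nothing of the error left at the second. Applied to this step, the rule turns 21.5 kcal/mol into 14.4 kcal/mol (less 7.1 kcal/mol), against 14.8 kcal/mol at B3LYP-D3(BJ)/def2-TZVP, 0.4 kcal/mol away, inside the margin.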